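`Fc1cccc([C:8]2=[CH:1][CH2:3][C:4](=[O:6])[CH2:9]2)c1`

Which bonds have to be made and which broken? You start with C3-C4 and C9-C4 in the step as drawn: `Fc1cccc([C:8]2=[CH:1][CH2:3][C:4](=[O:6])[CH2:9]2)c1>>[O+:6]#[C-:4].Fc1cccc([C:8]([CH:1]=[CH2:3])=[CH2:9])c1`. As drawn, from left to right, this step is a cheletropic loss of carbon monoxide from a cyclic ketone to a diene.

What do you have on the left? One molecule, a five-membered ring of C8, C1, C3, C4 and C9. C4 is the ketone carbon, with O6 as its oxygen, and its two ring neighbours, C3 and C9, are methylene groups. The ring double bond lies between C8 and C1. C1 carries one hydrogen, and C8 carries a fluorophenyl ring, with the fluorine meta to C8.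

And on the right? Two molecules. C3-C4 and C9-C4 break, and C4 keeps O6 as its one partner: that pair is carbon monoxide, and C4-O6 rises to a triple bond. The other molecule is an open chain of four carbons, C3, C1, C8 and C9, a diene with the fluorophenyl ring on C8 and methylene ends at C3 and C9. C3-C1 rises to a double bond, C8-C9 rises to a double bond, and C1-C8 drops to a single bond. Do you find a pair of atoms bonded on the right that is unbonded on the left? You find none.

By reaction energy is meant the difference between the separate, relaxed molecules of the two sides; all energies are electronic energies in the gas phase; the geometries come from B3LYP-D3(BJ)/def2-SVP and stay the same at both levels. The reaction energy of this step is 25.4 kcal/mol at M06-2X/def2-TZVP, 26.3 kcal/mol at ωB97M-V/def2-TZVP: the reaction energy shifts by +0.9 kcal/mol. Within the class, over 454 counted steps, the same change of level shifts the reaction energy by +1.8 kcal/mol in the median, by +1.0 kcal/mol to +2.6 kcal/mol in eight of ten; this step is among those counted and lies under that span. With a further step of this class in hand, its reaction energy at M06-2X/def2-TZVP plus 1.8 kcal/mol stands for the one at ωB97M-V/def2-TZVP, give or take 0.8 kcal/mol, that span's farthest reach from its median; that margin is on the change of level alone. Applied to this step, the rule turns 25.4 kcal/mol into 27.2 kcal/mol (plus 1.8 kcal/mol), against 26.3 kcal/mol at ωB97M-V/def2-TZVP; the difference, 0.9 kcal/mol, is outside the margin.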